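Let's put the structures on the board. Every member starts from the same small dipole, `[CH2:1]=[S+:2][O-:5]`, with the methylene carbon C1 bonded to S2 and with O5 on the sulfur. Its partner in the member we draw here is the ketone `[CH2:6]=[CH:9]C(=O)c1ccco1`. On the alkene of that ketone, C9 carries the carbonyl group and C6 is the bare methylene end. The whole change we write as `[CH2:1]=[S+:2][O-:5].O=C(c1ccco1)[CH:9]=[CH2:6]>>O=C(c1ccco1)[C@H:9]1[CH2:1][S:2][O:5][CH2:6]1`.

Two bonds form, C1-C9 and O5-C6. C1-S2 and C9-C6 each drop to a single bond. The product is a five-membered ring in which sulfur and oxygen are neighbours, and the carbonyl group stays on C9, outside that ring. In every member the reacting atoms form a ring of five atoms at the transition state.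

What differs is one group, bonded to the carbonyl carbon. That carbon is bonded to C9, so the varied group stands two bonds away from C9. We can sort the groups as drawn. The vinyl and 2-furyl members bring a carbon-carbon double bond right next to the carbonyl. The cyclopropyl member brings a three-membered ring. The isopropyl and tert-butyl members bring open branched groups, with two and three methyls on the attached carbon.

How high should each climb be? The forecaster reasoned that the group would act through how strongly it lets the carbonyl pull electron density out of the alkene. The vinyl group was expected to give the lowest barrier, since its extended conjugation should lower the alkene's acceptor orbital the most. The 2-furyl group should come second, because its ring oxygen would push electron density into the carbonyl. The cyclopropyl group was expected to come third, as a weak conjugating donor. The forecaster thought that isopropyl and tert-butyl would raise the acceptor orbital as purely inductive donors. The tert-butyl group should be the stronger donor and should put three methyls where the dipole approaches, so it would stand highest, with isopropyl just below it.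

Before any energy goes on the board, we fix the convention: energies are given in electronic energy at ωB97M-V/def2-TZVP//B3LYP-D3(BJ)/def2-SVP in the gas phase, unless something else is named, and a barrier is counted from the separated molecules. On the barriers themselves, the blind forecast that the barriers would rise in the order the vinyl member, the 2-furyl member, the cyclopropyl member, the isopropyl member and the tert-butyl member stays open: the calculation does not settle it: in rising order of the barrier in electronic energy above the separated molecules at ωB97M-V/def2-TZVP//B3LYP-D3(BJ)/def2-SVP in the gas phase: the 2-furyl member, 15.1 kcal/mol, and the vinyl member, 15.2 kcal/mol, and the cyclopropyl member, 15.5 kcal/mol, and the isopropyl member, 15.7 kcal/mol, and the tert-butyl member, 15.7 kcal/mol, about the same. We note beside them a range of 0.6 kcal/mol between the lowest and the highest value of the barrier in electronic energy above the separated molecules at ωB97M-V/def2-TZVP//B3LYP-D3(BJ)/def2-SVP in the gas phase in the series.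

Which other quantity changes from member to member? We take the reaction energy next. In rising order of the reaction energy in electronic energy between the separate, relaxed molecules of the two sides at ωB97M-V/def2-TZVP//B3LYP-D3(BJ)/def2-SVP in the gas phase: the cyclopropyl member, -35.2 kcal/mol, and the 2-furyl member, -35.1 kcal/mol, and the tert-butyl member, -35.0 kcal/mol, and the vinyl member, -34.9 kcal/mol, and the isopropyl member, -34.6 kcal/mol, about the same.

Now we turn to the saddle point and its two new contacts. The optimised geometries show 2.36 Å for C1-C9 and 1.98 Å for O5-C6 at the transition state of the 2-furyl member, and 2.40 Å for C1-C9 and 1.95 Å for O5-C6 at the transition state of the vinyl member. Beside them we write 2.38 Å for C1-C9 and 1.97 Å for O5-C6 at the transition state of the cyclopropyl member, 2.38 Å for C1-C9 and 1.97 Å for O5-C6 at the transition state of the isopropyl member and 2.37 Å for C1-C9 and 1.97 Å for O5-C6 at the transition state of the tert-butyl member.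

Bond orders give us a second view of the same point, and the bond orders are of Wiberg's kind, in the IAO basis, at B3LYP-D3(BJ)/def2-SVP. Taking the furan ketone again, C1-C9 has covered 30% of the way to its product bond order at the transition state of the 2-furyl member, and O5-C6 has covered 42% of the way to its product bond order. On the next line of the board, C1-C9 has covered 29% of the way to its product bond order at the transition state of the vinyl member, and O5-C6 has covered 44% of the way to its product bond order. Below that we add that C1-C9 has covered 30% of the way to its product bond order at the transition state of the cyclopropyl member, and O5-C6 has covered 43% of the way to its product bond order. For the whole series, the transition state is early in all five members.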